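Student: For `O=C(C(F)(F)F)[C:9]#[N+:2][S-:4].C1CC[C:8](=[O:3])C1>>O=C(C(F)(F)F)[C:9]1=[N:2][S:4][C:8]2(CCCC2)[O:3]1`, which bonds change, and what barrier belongs to this step in two kinds of calculation?

Tutor: Two bonds have to be made, C9-O3 and S4-C8, and two bonds lose order, C9-N2 and O3-C8. As drawn, from left to right, this step is a 1,3-dipolar cycloaddition of a nitrile sulfide to a carbonyl group.

Take the nitrile sulfide. Its reacting chain is C9, N2 and S4. C9 is joined to N2 by a triple bond, N2 carries a formal positive charge, and S4, at the end of the chain, carries a formal negative charge and is bonded to N2 alone. C9 bears one substituent, a trifluoroacetyl group, whose carbonyl carbon holds a trifluoromethyl group. That carbonyl group is drawn unchanged on both sides of the arrow, and its oxygen is a different atom from O3.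

The other molecule is cyclopentanone, a ring of five carbons with one carbonyl group. C8 is the carbonyl carbon in that ring, with two ring methylene neighbours, and O3 is its oxygen, bonded to C8 alone.

The labels show how the two molecules join: the carbon end of the nitrile sulfide bonds to the ketone oxygen, and the sulfur end bonds to the ketone carbon. C9-N2 goes from a triple bond to a double bond, and O3-C8 drops to a single bond.

New in the product is a five-membered ring of C9, N2, S4, C8 and O3, and the formal charges on N2 and S4 are gone. C8 now bears O3 and S4 beside its two ring methylene neighbours, and it is the spiro atom shared by the new ring and the cyclopentane ring. C9 bears O3 and the trifluoroacetyl group.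

Counted from the separated molecules: electronic energies, gas phase, geometries from B3LYP-D3(BJ)/def2-SVP throughout. This step's barrier reads 4.1 kcal/mol at B3LYP-D3(BJ)/def2-SVP and 6.8 kcal/mol at ωB97M-V/def2-TZVP, a move by +2.7 kcal/mol. That move has a median of +2.9 kcal/mol in its class (35 steps computed alike) and runs from +2.0 kcal/mol to +3.9 kcal/mol in eight of ten: this step lies inside that span. Add the class's median to a barrier at B3LYP-D3(BJ)/def2-SVP: in eight of ten or more of these steps the sum lay within 1.0 kcal/mol of the barrier at ωB97M-V/def2-TZVP; on a next step of the class allow for as much. For this step too the sum came within the allowance: 7.0 kcal/mol, 0.2 kcal/mol from its barrier at ωB97M-V/def2-TZVP; taken as it is, the barrier at B3LYP-D3(BJ)/def2-SVP misses that at ωB97M-V/def2-TZVP by 2.7 kcal/mol; this step is one of the 35 steps counted.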